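`CC(C)(C)[C:1]#[N+:6][N-:9]C.Br[C:2]#[CH:3]`

Keep the two new bonds, C1-C2 and N9-C3, in front of you as you read the step: `CC(C)(C)[C:1]#[N+:6][N-:9]C.Br[C:2]#[CH:3]>>CC(C)(C)[c:1]1[n:6][n:9](C)[cH:3][c:2]1Br`. As drawn, from left to right, this step is a 1,3-dipolar cycloaddition of a nitrile imine to an alkyne.

What are the two molecules? On the left stands the nitrile imine `C[N-:9][N+:6]#[C:1]C(C)(C)C`, and its reacting part is a chain of three atoms: C1, N6 and N9. C1 is joined to N6 by a triple bond, and N6 is joined to N9 by a single bond. The formal charges sit on the two nitrogens, plus on N6 and minus on N9. Its partner is the alkyne `[CH:3]#[C:2]Br`, in which C2 and C3 are joined by a triple bond.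

What do the reacting atoms carry? C1 bears a tert-butyl group, and N9 bears a methyl group. On the alkyne, C2 bears bromine and C3 bears hydrogen. So each of the four atoms that take part in a new bond carries one group of its own, while N6, in the middle of the chain, carries none.

Now pair them up. C1-C2 forms, and it joins the carbon with the tert-butyl group to the carbon with the bromine. N9-C3 forms, and it joins the nitrogen with the methyl group to the carbon with the hydrogen. Does anything break? As drawn, nothing does: the atoms of C1-N6 stay bonded, and so do those of C2-C3. Each of these two bonds is drawn triple on the left, and each comes down in bond order on the way to the right.

What do you have at the end? The product `C[n:9]1[cH:3][c:2](Br)[c:1](C(C)(C)C)[n:6]1` is a ring of five atoms, two of them nitrogens side by side, and it carries no formal charges. Walk round it: C1, N6, N9, C3, C2, and back to C1. Around the ring, then, the tert-butyl group on C1 has the bromine on C2 as its neighbour, and the methyl group on N9 has the hydrogen on C3 as its neighbour.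

Energies are electronic, at B3LYP-D3(BJ)/def2-SVP in the gas phase, counted from the complex of the two partners; how far a bond has come means the share made of its change in Wiberg bond order between the path's two ends. The step has a barrier of 10.3 kcal/mol and a reaction energy of -108.9 kcal/mol. The saddle point in numbers: C1-C2 2.45 Å (bond order 0.19) and N9-C3 2.39 Å (bond order 0.19). 14%: so far, on the mean, the two forming bonds have come at the saddle point; over 149 steps of the class, computed alike, the median is 15%, and the middle eight tenths run from 13% to 17%: this step lies at the lower edge of that span, within a point of its end. These steps split at their median reaction energy, -107.9 kcal/mol: the more downhill half has its saddle points at a median of 14%, the other half at 16%: 2 points apart, the more downhill half the less far along, but step by step the tie is weak (a correlation of +0.44 between reaction energy and progress; under +0.50): in this class the two halves do not part clearly; this step is of the more downhill half. Three classes computed alike, in the order of their median reaction energies, each with that median and with the median of how far the bonds have come at its saddle points: this step's class, 149 steps: -107.9 kcal/mol, 15%; a [2+2] cycloaddition of a ketene with a carbonyl compound to a beta-lactone, 342 steps: -30.7 kcal/mol, 34%; a [1,7]-sigmatropic hydrogen shift, 67 steps: -3.7 kcal/mol, 49%. In this step's class the bonds have come within 2 points of the class's median in eight of ten or more of the steps: so much to allow for on a next step of the class.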